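How far along its path does the saddle point of the step `C[C:9]([N+](=O)[O-])=[CH2:4].FC(F)(F)[C:5](=[O:8])[O:2][OH:3]>>C[C@:9]1([N+](=O)[O-])[CH2:4][O:3]1.FC(F)(F)[C:5]([OH:8])=[O:2]` lie, and where does that place it among the steps of its class?

Three bonds have to be made, C4-O3, C9-O3 and H3-O8, and two have to be broken, O3-H3 and O3-O2. On the left stand two molecules. The alkene `[CH2:4]=[C:9](C)[N+](=O)[O-]` has its carbon-carbon double bond between C4 and C9. The peracid `[O:8]=[C:5]([O:2][OH:3])C(F)(F)F` carries O8 as the carbonyl oxygen on C5 and O2 as the oxygen joined to C5 by a single bond; O2 is bonded to O3, and O3 holds H3. On the right stand the epoxide `C[C@]1([N+](=O)[O-])CO1` and trifluoroacetic acid `O=C(O)C(F)(F)F`.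

The step drawn here, read from left to right, is an epoxidation of an alkene by a peracid (the Prilezhaev reaction).

Now the groups at the atoms that react. C4 is a methylene end, with two hydrogens on it. C9 bears a methyl group and a nitro group and has no hydrogen; the nitro group is bound through its nitrogen and is drawn with a positive charge on that nitrogen and a negative charge on one of its oxygens. C5 bears the trifluoromethyl group. O3, the outer oxygen of the peracid, is the atom that passes to the alkene: it leaves O2 and ends up bonded to both C4 and C9, and a three-membered ring of C4, C9 and O3 closes. C4-C9 drops to a single bond. H3 leaves O3 and ends up on O8. O2-C5 rises to a double bond and C5-O8 drops to a single bond, so O2 is the carbonyl oxygen of the acid and O8 its hydroxyl oxygen. In the epoxide, C9 carries O3, C4, the methyl group and the nitro group, and it is drawn as a stereocentre of one configuration. C4 carries O3, C9 and its two hydrogens. The trifluoromethyl group stays on C5. All of these changes belong to the same step.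

Counted from the complex of the two partners, the energies are electronic, at B3LYP-D3(BJ)/def2-SVP in the gas phase; how far a bond has come is measured by the share made of its change in Wiberg bond order from end to end of the path. The step has a barrier of 23.8 kcal/mol and a reaction energy of -54.2 kcal/mol. The saddle point in numbers: C4-O3 1.90 Å (bond order 0.42), C9-O3 2.18 Å (bond order 0.25), H3-O8 1.69 Å (bond order 0.13), O3-H3 1.01 Å (bond order 0.72) and O3-O2 1.84 Å (bond order 0.50). At the saddle point the several forming and breaking bonds have come 28% of their way on the mean; its class, 120 steps computed alike, has a median of 28%, with eight of ten from 23% to 32%: this step lies inside that span. Halved at the median of their reaction energies, -52.6 kcal/mol, these steps show a median of 27% at the saddle points of the more downhill half and of 29% in the other half: in this class the bonds have come less far at the saddle points of the more downhill steps; this step is of the more downhill half. Three classes, computed alike and ordered by their median reaction energies, each with that median and, behind it, the median of how far the bonds have come at its saddle points: this step's class, 120 steps: -52.6 kcal/mol, 28%; a [2+2] cycloaddition of a ketene with a carbonyl compound to a beta-lactone, 342 steps: -30.7 kcal/mol, 34%; a loss of carbon monoxide from a pyrrole-2,3-dione to an imidoylketene, 49 steps: +39.7 kcal/mol, 75%. Within 5 points of the median of this step's class: there lie eight of ten or more of its steps, and so much a next step of the class has to allow for; less far the more downhill that next step is. At the more reliable ωB97M-V/def2-TZVP the median reaction energy for the loss of carbon monoxide from a pyrrole-2,3-dione to an imidoylketene would be about +31 kcal/mol in place of +39.7 kcal/mol.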